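The hydrogen member: `[CH:6]#[N+:8][O-:7].c1coc([C:5]#[N:4])n1>>c1coc(-[c:5]2[o:7][n:8][cH:6][n:4]2)n1`

The methyl member: `C[C:6]#[N+:8][O-:7].c1coc([C:5]#[N:4])n1>>C[c:6]1[n:8][o:7][c:5](-c2ncco2)[n:4]1`

Each of the two reactions drawn here, read from left to right, is a 1,3-dipolar cycloaddition of a nitrile oxide to a cyano group.

Both reactions start from the same cyano compound, an oxazole ring that carries a cyano group on the carbon between its ring oxygen and ring nitrogen; C5 is the cyano carbon and N4 the cyano nitrogen. Its partner is a nitrile oxide, a three-atom chain of C6, N8 and O7, with a triple bond from C6 to N8, a positive charge on N8 and a negative charge on O7. Two bonds form, the same two in both reactions: C6-N4 closes at one end of the chain and O7-C5 closes at the other, so the chain adds across the cyano group. No bond breaks as drawn; C6-N8 and N4-C5 go from triple to double. The one change is the group on C6: the hydrogen member has a hydrogen there, the methyl member a methyl group. That group sits directly on an atom that gains a bond. The oxazole ring stays as drawn, attached at C5. Each product is a five-membered oxadiazole ring, running O7, N8, C6, N4, C5, with the oxazole on C5 and the hydrogen or methyl group still on C6.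

A barrier means, for both members, the height above the separated molecules; two barriers that lie 1.0 kcal/mol or less apart count as too close to call; the kind of energy and the medium stay the same throughout: electronic energy, in the gas phase; each structure is the one optimised at B3LYP-D3(BJ)/def2-SVP, whatever the level of its energy.

At B3LYP-D3(BJ)/def2-SVP the barrier is 12.6 kcal/mol for the hydrogen member and 10.1 kcal/mol for the methyl member; the methyl member's is the lower by 2.5 kcal/mol.

For the hydrogen member the barrier at ωB97M-V/def2-TZVP is 15.9 kcal/mol, for the methyl member it is 12.6 kcal/mol; the gap is 3.3 kcal/mol, and the lower barrier is the methyl member's.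

The hydrogen member's barrier moves by +3.3 kcal/mol from B3LYP-D3(BJ)/def2-SVP to ωB97M-V/def2-TZVP, the methyl member's by +2.5 kcal/mol; the gap, the methyl member's barrier less the hydrogen member's, goes from -2.5 kcal/mol to -3.3 kcal/mol: a move of 0.8 kcal/mol.

Across 60 counted pairs of 45 reactions in this class, 3.9 kcal/mol is the median size of a barrier's move and 0.3 kcal/mol that of a gap's; eight of ten gaps move by 0.6 kcal/mol or less; the order that is called at B3LYP-D3(BJ)/def2-SVP, in 44 pairs, stands at ωB97M-V/def2-TZVP in 40, is turned round in none and is too close to call in 4; the count takes in this pair too.

Turning to a further pair of the class, carry the gap over from B3LYP-D3(BJ)/def2-SVP to ωB97M-V/def2-TZVP unchanged and allow 0.6 kcal/mol, which covers eight cases of ten; a barrier by itself moves by 3.9 kcal/mol in the median, at least twice as far as a gap (0.3 kcal/mol); what is counted is what the change of level does to a pair's gap, not the error of either level.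

Worked on this pair: a move of 0.8 kcal/mol, beyond the allowance of 0.6 kcal/mol; the order of the two holds, with the methyl member the lower at B3LYP-D3(BJ)/def2-SVP as at ωB97M-V/def2-TZVP.

How often such an estimate holds was counted on some computed cases of the class; for further cases it may hold less often.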